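`COC[C@H:5](C)[C:2](=O)[N:8]=[N+:3]=[N-:1]>>COC[C@H:5](C)[N:8]=[C:2]=O.[N:3]#[N:1]`

`CC[C@@H:5](C)[C:2](=O)[N:8]=[N+:3]=[N-:1]>>CC[C@@H:5](C)[N:8]=[C:2]=O.[N:3]#[N:1]`

The pair shown is made of two reactions of a single class: from left to right as drawn, a Curtius rearrangement each time.

The methoxymethyl member and the ethyl member share one set of reacting atoms, labelled alike in both: C5, C2, N8, N3 and N1. On the left-hand side of each reaction stands a single molecule, an acyl azide, in which the carbonyl carbon C2 is bonded to C5 and to N8, the end of the azide chain of N8, N3 and N1. On the right-hand side stand two molecules: an isocyanate, in which N8 lies between C5 and C2, and dinitrogen, made up of N3 and N1. The right-hand side has a new bond, C5-N8. The bonds C5-C2 and N8-N3 of the left-hand side break. C2-N8 rises to a double bond, and N3-N1 rises to a triple bond. The one group that is changed stands on C5: a methoxymethyl group in the methoxymethyl member, an ethyl group in the ethyl member. In both members it sits directly on C5, an atom whose bonds change, on each side of the reaction. On the left-hand side C5 joins this group to C2, and on the right-hand side it joins the group to N8.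

Structures are not part of the comparison: reactants and products are those optimised at B3LYP-D3(BJ)/def2-SVP for both levels; right-hand side less left-hand side, taken between the separate, relaxed molecules of the two sides: that is either member's reaction energy; reaction energies are ranked with their signs, the more negative being the lower, and not ranked at 1.0 kcal/mol or less apart; the four reaction energies are electronic energies, computed for the gas phase.

The methoxymethyl member's reaction energy at M06-2X/def2-TZVP amounts to -54.5 kcal/mol, the ethyl member's to -53.7 kcal/mol; with a difference of 0.8 kcal/mol no lower member is named.

At ωB97M-V/def2-TZVP the methoxymethyl member shows a reaction energy of -55.1 kcal/mol, the ethyl member one of -53.9 kcal/mol: a difference of 1.2 kcal/mol, and the methoxymethyl member lies lower.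

On paper, the ethyl member's reaction forwards and the methoxymethyl member's backwards add up to an exchange, whose energy is the ethyl member's reaction energy less the methoxymethyl member's.

Between M06-2X/def2-TZVP and ωB97M-V/def2-TZVP the shifts in reaction energy are -0.6 kcal/mol for the methoxymethyl member, -0.2 kcal/mol for the ethyl member; with its sign, the difference is +0.8 kcal/mol before and +1.2 kcal/mol after the change, 0.4 kcal/mol apart.

From 203 reactions of this class 297 pairs were formed and counted: a reaction energy shifts by 0.2 kcal/mol in the median, a difference by 0.1 kcal/mol (sizes only); eight in ten differences change by 0.3 kcal/mol at most; of 143 pairs with a lower member at M06-2X/def2-TZVP, that member is still the lower at ωB97M-V/def2-TZVP in 138, the other one in none, and the call is too close in 5; this pair was itself counted.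

Looking ahead to the next pair of this class, the difference at M06-2X/def2-TZVP is kept as the estimate at ωB97M-V/def2-TZVP, with 0.3 kcal/mol either way covering eight cases out of ten; in 138 of the 143 ranked pairs the lower member stays the same; for a single reaction energy the median shift is 0.2 kcal/mol, two times the difference's 0.1 kcal/mol or more; whether either level is right in itself, these counts do not say.

For this pair the rule is off by 0.4 kcal/mol, a miss outside the 0.3 kcal/mol that covers eight pairs in ten; and a ranking is possible at ωB97M-V/def2-TZVP (the methoxymethyl member lower) but not at M06-2X/def2-TZVP.

How often such an estimate holds was counted on some computed cases of the class; for further cases it may hold less often.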